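Two bonds have to form and one has to break in `[CH:3]#[CH:5].C1CC([S:9][OH:7])C1>>C1CC([S@:9]([CH:5]=[CH2:3])=[O:7])C1`: C3-H7 and C5-S9 form, and O7-H7 breaks. The C3-C5 bond drops to a double bond, and the O7-S9 bond rises to a double bond. The hydrogen H7 leaves O7 for C3, the sulfur S9 takes up C5, and O7 stays attached to S9. The molecule `OSC1CCC1` carries a four-membered carbon ring, which is still present in `C=C[S@](=O)C1CCC1`, while the other reactant, `C#C`, is the bare two-carbon alkyne. As drawn, from left to right, this step is a syn addition of a sulfenic acid to an alkyne over five centres, giving the vinyl sulfoxide.

Several questions stand open. How high does the saddle point of this step lie above the two separated reactants? Which number is meant when "the barrier" is quoted? How does the figure move as one kind of energy gives way to the next? And where does the step lead?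

Throughout, the level is ωB97M-V/def2-TZVP//B3LYP-D3(BJ)/def2-SVP in the gas phase, the energies are given in electronic energy and a barrier is counted from the separated molecules, unless something else is named. Bare electronic energy opens the series, and for this step the calculation gives a barrier of 13.2 kcal/mol above the separated molecules, in electronic energy at ωB97M-V/def2-TZVP//B3LYP-D3(BJ)/def2-SVP in the gas phase. Zero-point energy is the next term, and the step then has a barrier of 12.4 kcal/mol above the separated molecules, in electronic energy with zero-point energy at ωB97M-V/def2-TZVP//B3LYP-D3(BJ)/def2-SVP in the gas phase. In a separate comparison, the barrier, counted from the separated molecules, moves by 0.8 kcal/mol when electronic energy with zero-point energy takes the place of electronic energy at B3LYP-D3(BJ)/def2-SVP in the gas phase: the two values count as about the same.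

The enthalpy of activation is the enthalpy of the saddle point minus that of the separated reactants, each being its electronic energy with the zero-point and thermal terms included. In enthalpy, the step has a barrier of 11.3 kcal/mol above the separated molecules, in enthalpy at ωB97M-V/def2-TZVP//B3LYP-D3(BJ)/def2-SVP in the gas phase. The matching comparison runs as follows: the barrier, counted from the separated molecules, falls by 1.9 kcal/mol when enthalpy takes the place of electronic energy at B3LYP-D3(BJ)/def2-SVP in the gas phase.

The harmonic treatment gives a barrier of 22.5 kcal/mol above the separated molecules, in free energy (harmonic, 1 atm) at ωB97M-V/def2-TZVP//B3LYP-D3(BJ)/def2-SVP in the gas phase. Passing to the molar standard state gives a barrier of 20.6 kcal/mol above the separated molecules, in free energy (harmonic, 1 M) at ωB97M-V/def2-TZVP//B3LYP-D3(BJ)/def2-SVP in the gas phase. The corrected low modes give a barrier of 22.7 kcal/mol above the separated molecules, in free energy (low modes after Grimme, 1 atm) at ωB97M-V/def2-TZVP//B3LYP-D3(BJ)/def2-SVP in the gas phase. With those low modes and the molar standard state, the step has a barrier of 20.8 kcal/mol above the separated molecules, in free energy (low modes after Grimme, 1 M) at ωB97M-V/def2-TZVP//B3LYP-D3(BJ)/def2-SVP in the gas phase. Set against the electronic energy, the barrier, counted from the separated molecules, rises by 7.6 kcal/mol when free energy (low modes after Grimme, 1 M) takes the place of electronic energy at B3LYP-D3(BJ)/def2-SVP in the gas phase.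

The step leads to the vinyl sulfoxide. The step has a reaction energy that comes to -22.4 kcal/mol between the minima at the two ends of the path, in electronic energy at B3LYP-D3(BJ)/def2-SVP in the gas phase. The path also has a reaction energy that comes to -27.9 kcal/mol between the minima at the two ends of the path, in electronic energy at ωB97M-V/def2-TZVP//B3LYP-D3(BJ)/def2-SVP in the gas phase.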